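How high is the barrier when propylamine attacks in this step, `n12c([C@@](C[C@H]2C(NCc2ccc(cc2)/C(N)=N/[H])=O)(C(=O)NC)C)[c:5]([Cl:3])nc(NC2CCC2)c1=O.C(C[NH2:4])C>>O=C(NC)[C@@]1(C)c2n([C@@H](C1)C(=O)NCc1ccc(/C(=N/[H])N)cc1)c(=O)c(NC1CCC1)n[c:5]2[NH2+:4]CCC.[Cl-:3]`, and how long are the changing bonds at the saddle point?

The forecaster thought that N4 would attack C5 and that chloride would leave with no proton removed from nitrogen. It reasoned that the products would be a charge-separated pair and that the gas phase would give that pair no support. The forecaster judged that the adjacent ring nitrogen and the ring carbonyl should activate C5. It argued that the cyclobutylamino group and the lactam nitrogen should push density back into the ring. It also expected the quaternary centre of the fused ring to obstruct the approach of the amine. The forecaster assumed that chloride would be only a moderate leaving group. It reasoned that the adduct would have no stabilising route in the absence of a base. It expected one nearly concerted event and no stable addition adduct. It thought that contact between an amine hydrogen and the departing chlorine might lower the barrier somewhat. The polar amide and amidine groups might offer some electrostatic support as well, the forecaster reasoned. Even so, it expected a demanding step. The forecaster pictured a late transition state with much of the charge transfer achieved. It expected the forming C5-N4 bond to be well developed and the breaking C5-Cl3 bond to be strongly stretched.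

Now look at the drawing with me. In the substrate C5 carries Cl3, and in the propylamine N4 bears two hydrogens. In the product N4 carries a formal positive charge and Cl3 stands alone as chloride. C5-N4 forms and C5-Cl3 breaks.

As drawn, the step is an attack by a neutral amine at a heteroaryl carbon that bears chlorine.

Now for the calculation. As for the energies, gas-phase electronic energy is meant, counted from the isolated molecules.

Both geometries and energies come from OrbMol v2 (a neural network potential).

For this attack the calculation returns a barrier of 26.8 kcal/mol. The blind guess of 35.0 kcal/mol for the barrier turned out 8.2 kcal/mol too high. The path started from one starting conformer.

Next, the structure at the saddle point. Charges and Wiberg bond orders were taken from GFN2-xTB. The saddle point has C5-N4 with a bond order of 0.53 at the saddle and C5-Cl3 with a bond order of 0.69. The substrate has taken up electron density at the saddle point, and the propylamine has given up electron density at the saddle point.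

Take the new bond to nitrogen now. The calculation places a C5-N4 distance of 1.45 Å at the product end and a C5-N4 distance of 1.77 Å in the transition state. The forecast of 1.70 Å for C5-N4 turned out 0.07 Å too short.

That leaves the bond to chlorine. The optimised structures carry a C5-Cl3 distance of 1.74 Å at the path's reactant end and a C5-Cl3 distance of 1.98 Å at the transition state. The forecast of 2.25 Å for C5-Cl3 proved 0.27 Å too long. The potential imitates ωB97M-V/def2-TZVPD. One shift fitted to DFT on steps of this kind lowered the energy of the saddle point by three tenths of a kcal/mol. The drawing leaves out a hydrogen bond from a hydrogen on nitrogen of the propylamine to a carbonyl oxygen of the substrate, present at the saddle point.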